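`C=[C:9]([O:7][CH3:2])[NH:8]N`

Note to self: the ring to hold on to is the four-atom ring of reacting atoms at the saddle point, C2, O7, C9 and N8, in this step: `C=[C:9]([O:7][CH3:2])[NH:8]N>>N[NH:8][CH3:2].C=[C:9]=[O:7]`.

Start with the left side. In `C=[C:9]([NH:8]N)[O:7][CH3:2]`, C9 carries three things: a methylene end through a double bond, the oxygen O7 and the nitrogen N8. O7 holds the methyl carbon C2. N8 holds one hydrogen and a second nitrogen, which has two hydrogens of its own. On the right, C2 is bonded to N8 in `[CH3:2][NH:8]N`, and C9 is the centre of `C=[C:9]=[O:7]`, double-bonded to the methylene carbon and to O7. Reading the two sides against each other: C2-N8 forms, C2-O7 breaks and N8-C9 breaks, while C9-O7 rises to a double bond. N8 keeps its hydrogen as drawn, and the outer nitrogen keeps both of its own. The methyl carbon trades oxygen for nitrogen, and one molecule becomes two.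

Questions for this step. How high is the saddle point at each level? What is the reaction energy at each? How far does each barrier lie from the number at the level of the geometry?

The saddle point and the minima on both sides were optimised at B3LYP-D3(BJ)/def2-SVP. M06-2X/def2-TZVP and ωB97M-V/def2-TZVP are single points on those geometries, with nothing reoptimised. What follows is electronic energy at B3LYP-D3(BJ)/def2-SVP in the gas phase wherever nothing else is named, with each barrier counted from the minimum at the reactant end of the path.

For this four-atom saddle point, the calculation gives a barrier in electronic energy above the minimum at the reactant end of the path at B3LYP-D3(BJ)/def2-SVP in the gas phase that comes to 64.2 kcal/mol. A single point on the same structures then brings a barrier in electronic energy above the minimum at the reactant end of the path at M06-2X/def2-TZVP//B3LYP-D3(BJ)/def2-SVP in the gas phase that comes to 72.2 kcal/mol. The remaining single point comes out with a barrier in electronic energy above the minimum at the reactant end of the path at ωB97M-V/def2-TZVP//B3LYP-D3(BJ)/def2-SVP in the gas phase that comes to 68.4 kcal/mol.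

Now the two ends of the path, with the same three levels in the same order. The starting entry here is a reaction energy of 5.9 kcal/mol in electronic energy between the minima at the two ends of the path at B3LYP-D3(BJ)/def2-SVP in the gas phase. Next stands a reaction energy of 7.0 kcal/mol in electronic energy between the minima at the two ends of the path at M06-2X/def2-TZVP//B3LYP-D3(BJ)/def2-SVP in the gas phase. The remaining entry is a reaction energy of 5.2 kcal/mol in electronic energy between the minima at the two ends of the path at ωB97M-V/def2-TZVP//B3LYP-D3(BJ)/def2-SVP in the gas phase.

Last, back to the barrier, set against its value at the level of the geometry, with the single points in the order used so far. Going from B3LYP-D3(BJ)/def2-SVP to M06-2X/def2-TZVP//B3LYP-D3(BJ)/def2-SVP, in electronic energy in the gas phase, raises the barrier, counted from the minimum at the reactant end of the path, by 8.1 kcal/mol. For the second single point, going from B3LYP-D3(BJ)/def2-SVP to ωB97M-V/def2-TZVP//B3LYP-D3(BJ)/def2-SVP, in electronic energy in the gas phase, raises the barrier, counted from the minimum at the reactant end of the path, by 4.3 kcal/mol.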